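Question: when the aldehyde `[O:2]=[CH:6]c1ncco1` meets `C=C[C:9]#[N+:1][O-:7]` or one of its four relatives, which bonds change, how high is each barrier, and which other quantity changes along with the barrier from member to member?

Answer: two bonds have to be made, C9-O2 and O7-C6. The vinyl member, drawn with its labels, serves as the model: `C=C[C:9]#[N+:1][O-:7].c1coc([CH:6]=[O:2])n1>>C=C[C:9]1=[N:1][O:7][C@@H:6](c2ncco2)[O:2]1`. C9-N1, a triple bond in the reactant, stands as a double bond in the product, and O2-C6 drops to a single bond. N1-O7 is drawn single on both sides. In the reactant N1 carries a formal positive charge and O7 a formal negative one, and the product is drawn with neither. The aldehyde brings in C6 and O2, and the other partner brings in C9, N1 and O7. Every atom of both reactants ends up in the product, here `C=CC1=NO[C@@H](c2ncco2)O1`. At the transition state the reacting atoms form a ring of five atoms, in all five members.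

What differs between the members? The aldehyde is the same throughout, and the reacting atoms are the same throughout. The one change is the group on C9, and that group is bonded directly to a reacting atom. It stays on C9 through the whole step and ends up on a ring atom of the product, beside N1 and O2.

As drawn, the members fall into three groups. The vinyl member and the methyl member, `C[C:9]#[N+:1][O-:7]`, join C9 through a carbon atom; the vinyl group holds a carbon-carbon double bond right next to C9, and the methyl group holds none. The chloro member, `[O-:7][N+:1]#[C:9]Cl`, and the bromo member, `[O-:7][N+:1]#[C:9]Br`, join C9 through a halogen atom. The hydrogen member, `[CH:9]#[N+:1][O-:7]`, stands alone, with a plain hydrogen atom on C9.

How high is the climb in each member? Energies are given in electronic energy at ωB97M-V/def2-TZVP//B3LYP-D3(BJ)/def2-SVP in the gas phase, unless something else is named, and a barrier is counted from the separated molecules. Start with the two groups joined through carbon: the calculation finds that the barrier in electronic energy above the separated molecules at ωB97M-V/def2-TZVP//B3LYP-D3(BJ)/def2-SVP in the gas phase for the vinyl member, 10.4 kcal/mol, and that for the methyl member, 10.0 kcal/mol, are about the same. The group with bromine comes in at a barrier for the bromo member of 11.1 kcal/mol in electronic energy above the separated molecules at ωB97M-V/def2-TZVP//B3LYP-D3(BJ)/def2-SVP in the gas phase. The remaining two stand side by side in one comparison: the barrier in electronic energy above the separated molecules at ωB97M-V/def2-TZVP//B3LYP-D3(BJ)/def2-SVP in the gas phase for the hydrogen member, 15.2 kcal/mol, is higher than that for the chloro member, 9.3 kcal/mol. The five values span a range of 5.9 kcal/mol between the lowest and the highest value of the barrier in electronic energy above the separated molecules at ωB97M-V/def2-TZVP//B3LYP-D3(BJ)/def2-SVP in the gas phase in the series.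

Where on the path do these transition states stand? The bond orders are of Wiberg's kind, in the IAO basis and the charges are IAO charges, at B3LYP-D3(BJ)/def2-SVP. Here the transition state is early in all five members. Take the hydrogen and chloro members: the two forming bonds have made 31% of their change in bond order on average at the transition state of the hydrogen member, and the two forming bonds have made 28% of their change in bond order on average at the transition state of the chloro member. The new bond on C9 can also be measured directly. The optimised structures show a C9-O2 distance of 1.89 Å at the transition state of the hydrogen member and a C9-O2 distance of 1.95 Å at the transition state of the chloro member. In the three remaining members the same bond stands at a C9-O2 distance of 1.92 Å at the transition state of the vinyl member, a C9-O2 distance of 1.93 Å at the transition state of the methyl member and a C9-O2 distance of 1.93 Å at the transition state of the bromo member.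

One quantity at a time now, beginning with the energy of the whole step. The calculation places the members in rising order of the reaction energy in electronic energy between the separate, relaxed molecules of the two sides at ωB97M-V/def2-TZVP//B3LYP-D3(BJ)/def2-SVP in the gas phase: the chloro member, -45.7 kcal/mol; the bromo member, -42.4 kcal/mol; the vinyl member, -39.7 kcal/mol, and the methyl member, -39.6 kcal/mol, about the same; the hydrogen member, -37.1 kcal/mol. Does the reaction energy go along with the barrier here?

Among the five members, in six of the seven pairs that differ in both, the lower barrier in electronic energy above the separated molecules at ωB97M-V/def2-TZVP//B3LYP-D3(BJ)/def2-SVP in the gas phase goes with the lower reaction energy between the separate, relaxed molecules of the two sides, in the other one with the higher.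

The next quantity is the charge on C9 at the transition state, the atom that carries the varied group. Set side by side, the members stand in rising order of the charge on C9 at the transition state: the bromo member, 0.01 e, and the hydrogen member, 0.01 e, about the same; the chloro member, 0.07 e; the vinyl member, 0.19 e, and the methyl member, 0.20 e, about the same. Does the charge on C9 go along with the barrier?

Among the five members, in five of the six pairs that differ in both, the lower barrier in electronic energy above the separated molecules at ωB97M-V/def2-TZVP//B3LYP-D3(BJ)/def2-SVP in the gas phase goes with the more positive charge on C9 at the transition state, in the other one with the less positive; in one further pair the barrier differs though that charge does not.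

The last quantity is how evenly the two new bonds change. In rising order of the synchronicity at the transition state: the hydrogen member, 0.88; the bromo member, 0.94, and the chloro member, 0.94, and the vinyl member, 0.95, and the methyl member, 0.98, about the same. Bond by bond, C9-O2 and O7-C6 are about equally far along at the transition state of the methyl member, and C9-O2 and O7-C6 are about equally far along at the transition state of the chloro member. The vinyl and bromo members come next: at the transition state of the vinyl member, C9-O2 and O7-C6 are about equally far along, and at the transition state of the bromo member, C9-O2 and O7-C6 are about equally far along.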